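`[CH:3]#[N+:1][O-:5].COC[C:8](C(=O)OC)=[CH2:4]>>COC[C@:8]1(C(=O)OC)[CH:3]=[N:1][O:5][CH2:4]1`

`FC(F)(F)[C:3]#[N+:1][O-:5].COC[C:8](C(=O)OC)=[CH2:4]>>COC[C@@:8]1(C(=O)OC)[C:3](C(F)(F)F)=[N:1][O:5][CH2:4]1`

As drawn, from left to right, either reaction is a 1,3-dipolar cycloaddition of a nitrile oxide to an alkene.

The hydrogen member and the trifluoromethyl member share one alkene and the same three-atom nitrile oxide unit. The alkene has a terminal double bond, C8-C4: C4 is a methylene end, and C8 carries a methoxymethyl group and a methyl ester group. In the nitrile oxide, C3 is triple-bonded to N1 and N1 is single-bonded to O5, with a formal positive charge on N1 and a formal negative charge on O5. Two bonds form in each reaction, C3-C8 and O5-C4: the carbon end of the nitrile oxide joins the substituted alkene carbon, and its oxygen end joins the methylene end. C8-C4 drops to a single bond, C3-N1 goes from a triple to a double bond, and the formal charges are gone in the product. One group differs, the one on C3. In the hydrogen member it is a hydrogen atom, and in the trifluoromethyl member it is a trifluoromethyl group. Either way it stands directly on an atom that gains a bond. Each product is a neutral five-membered ring running C3, N1, O5, C4, C8 and back to C3. C8 is now a quaternary ring carbon that still holds the ester and methoxymethyl groups, and C3 keeps its hydrogen atom or trifluoromethyl group.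

One set of geometries, from the gas phase, serves both media; at 1.0 kcal/mol or less a gap counts as too close to call; a barrier means, for both members, the height above the separated molecules; the numbers compared are electronic energies at B3LYP-D3(BJ)/def2-SVP.

The barriers in the gas phase are 10.4 kcal/mol for the hydrogen member and 6.6 kcal/mol for the trifluoromethyl member: the two lie 3.8 kcal/mol apart, and the trifluoromethyl member has the lower barrier.

In a conductor-like polarizable continuum model of toluene, the hydrogen member has a barrier of 11.1 kcal/mol and the trifluoromethyl member one of 7.2 kcal/mol; between the two lies a gap of 3.9 kcal/mol, the trifluoromethyl member being the lower.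

Set against the gas phase, the conductor-like model of toluene moves the hydrogen member's barrier by +0.7 kcal/mol and the trifluoromethyl member's by +0.6 kcal/mol: the gap (the trifluoromethyl member's barrier less the hydrogen member's) goes from -3.8 kcal/mol to -3.9 kcal/mol and so moves by 0.1 kcal/mol.

With 781 pairs of 884 reactions of this class counted, a gap moves by 0.2 kcal/mol in the median where a barrier moves by 0.9 kcal/mol (sizes alone), and by 0.4 kcal/mol or less in eight pairs of ten; where the gap is called in the gas phase, in 445 pairs, the order holds in the conductor-like model of toluene in 420, turns in none and is too close to call in 25; the count takes in this pair too.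

Turning to a further pair of the class, the gap in the gas phase stands for the gap in the conductor-like model of toluene, give or take 0.4 kcal/mol in eight cases of ten; the barriers themselves move at least twice as far: 0.9 kcal/mol in the median against 0.2 kcal/mol; these numbers leave aside how near the continuum model comes to the truth.

With 0.1 kcal/mol, the move of this pair's gap lies within the allowance of 0.4 kcal/mol; the pair's order holds: the trifluoromethyl member has the lower barrier in the gas phase and in the conductor-like model of toluene.

How often such an estimate holds was counted on some computed cases of the class; for further cases it may hold less often.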